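The bonds to deal with in `COC[C:5](C(C)C)=[O+:1][BH3-:4]>>COC[C@@H:5](C(C)C)[O:1][BH2:4]`: H4-C5 forms and B4-H4 breaks, as hydrogen H4 moves from boron B4 to carbon C5. The starting molecule is the adduct of borane with a ketone. Its boron B4 carries three hydrogens, H4 among them, and is joined to the carbonyl oxygen O1; as drawn, O1 has a formal positive charge and B4 a formal negative charge. The carbonyl carbon C5 is double-bonded to O1 and has two carbon groups on it. One is an isopropyl group. The other is a methoxymethyl group: its methylene carbon is bonded to C5 and carries the methoxy oxygen, which ends in a methyl group. In the product, C5 bears the former H4 and is a stereocentre, drawn as one configuration. C5-O1 drops to a single bond. B4 now has two hydrogens, and the formal charges on O1 and B4 are gone. 33 reactions that we have computed ourselves make up a card (a summary in numbers, counted over reactions of one class) of this reaction's class: each is, as drawn, a hydride shift from boron to carbon in the Lewis adduct of a borane and a carbonyl compound; these reactions all start from the adduct of an aldehyde whose formyl group stands on a saturated carbon or an aromatic ring, or a ketone, and borane or dimethylborane, and have their barrier counted from that adduct, not from the free reactants. The setting: electronic energy, ωB97M-V/def2-TZVP//B3LYP-D3(BJ)/def2-SVP, the gas phase; a barrier is measured from the minimum at the reactant end of the path. The card's barriers: median 13.2 kcal/mol; eight in ten from 10.3 kcal/mol to 14.2 kcal/mol. For a member left out, the estimate by the others' median lies 1.3 kcal/mol from its calculated barrier on the mean; it comes within two kcal/mol for 82% of the members. Estimated from the other members alone, this reaction's barrier is 13.0 kcal/mol. For this reaction the calculation gives a barrier of 13.4 kcal/mol. That lies inside the span of the card's middle eight tenths. The estimate stands 0.4 kcal/mol too low, which is smaller than the 1.3 kcal/mol that the card errs by on the mean. At the saddle point, H4-C5 measures 1.92 Å to 2.11 Å in eight of ten of the card's reactions, 1.98 Å by the card's estimate and 2.12 Å in the calculation; B4-H4 measures 1.24 Å to 1.26 Å in eight of ten of the card's reactions, 1.25 Å by the card's estimate and 1.24 Å in the calculation.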